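`CS[C:1]([O:2][C@@H:5](CC1OCCO1)[CH2:7]C)=[S:8]`

Six atoms, S8, C1, O2, C5, C7 and H7, form the ring of the reacting atoms at the saddle point of the step `CS[C:1]([O:2][C@@H:5](CC1OCCO1)[CH2:7]C)=[S:8]>>C/[CH:7]=[CH:5]\CC1OCCO1.CS[C:1](=[O:2])[SH:8]`. As drawn, from left to right, this step is a Chugaev elimination. In the reactant, O2 joins C5 to C1, and C1 carries S8 as a thiocarbonyl sulfur along with a methylthio group. C5 carries a methylene group that leads to a five-membered ring with two oxygens, and its neighbour C7 carries a methyl group and H7. Across the arrow, the H7-S8 bond forms, while H7-C7 breaks and C5-O2 breaks. C7-C5 rises to a double bond, O2-C1 rises to a double bond, and C1-S8 drops to a single bond. One product is the alkene built on C7 and C5, with the five-membered ring still attached through the methylene group. The other holds C1 with O2 as its carbonyl oxygen, the methylthio group, and S8 now bearing the former H7.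

The saddle point and the minima on both sides were optimised at B3LYP-D3(BJ)/def2-SVP; each further level is a single point on those optimised structures. How high is the saddle point above the reactant, and what reaction energy belongs to the step? How far do these two numbers differ from level to level? Here the level is B3LYP-D3(BJ)/def2-SVP in the gas phase, energies are told in electronic energy and a barrier is measured from the reactant at its lowest located minimum, save where something else is named. For the step as drawn, the calculation finds a barrier that comes to 37.9 kcal/mol in electronic energy above the reactant at its lowest located minimum at B3LYP-D3(BJ)/def2-SVP in the gas phase. Between the two sides it has a 16.8 kcal/mol reaction energy in electronic energy between the separate, relaxed molecules of the two sides at B3LYP-D3(BJ)/def2-SVP in the gas phase.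

What does the next level give on the same basis set? On those geometries, the calculation gives a barrier that comes to 37.5 kcal/mol in electronic energy above the reactant at its lowest located minimum at B3LYP/def2-SVP//B3LYP-D3(BJ)/def2-SVP in the gas phase. The two sides there stand apart by an 8.7 kcal/mol reaction energy in electronic energy between the separate, relaxed molecules of the two sides at B3LYP/def2-SVP//B3LYP-D3(BJ)/def2-SVP in the gas phase. In electronic energy in the gas phase, the change from B3LYP-D3(BJ)/def2-SVP to B3LYP/def2-SVP//B3LYP-D3(BJ)/def2-SVP moves the barrier, counted from the reactant at its lowest located minimum, by 0.4 kcal/mol: the two values count as about the same.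

The basis set changes next, and the result is a barrier that comes to 37.6 kcal/mol in electronic energy above the reactant at its lowest located minimum at B3LYP/6-31G(d)//B3LYP-D3(BJ)/def2-SVP in the gas phase. For the two sides, the same single points give an 11.7 kcal/mol reaction energy in electronic energy between the separate, relaxed molecules of the two sides at B3LYP/6-31G(d)//B3LYP-D3(BJ)/def2-SVP in the gas phase. In electronic energy in the gas phase, the change from B3LYP-D3(BJ)/def2-SVP to B3LYP/6-31G(d)//B3LYP-D3(BJ)/def2-SVP moves the barrier, counted from the reactant at its lowest located minimum, by 0.3 kcal/mol: the two values count as about the same.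

Two other functionals remain, both on the original basis set. The former brings a barrier that comes to 40.6 kcal/mol in electronic energy above the reactant at its lowest located minimum at PBE0-D3(BJ)/def2-SVP//B3LYP-D3(BJ)/def2-SVP in the gas phase, and its energy between the two sides is a 20.2 kcal/mol reaction energy in electronic energy between the separate, relaxed molecules of the two sides at PBE0-D3(BJ)/def2-SVP//B3LYP-D3(BJ)/def2-SVP in the gas phase. In electronic energy in the gas phase, the change from B3LYP-D3(BJ)/def2-SVP to PBE0-D3(BJ)/def2-SVP//B3LYP-D3(BJ)/def2-SVP raises the barrier, counted from the reactant at its lowest located minimum, by 2.7 kcal/mol. The latter brings a barrier that comes to 43.9 kcal/mol in electronic energy above the reactant at its lowest located minimum at ωB97X-D/def2-SVP//B3LYP-D3(BJ)/def2-SVP in the gas phase, and its energy between the two sides is a 17.7 kcal/mol reaction energy in electronic energy between the separate, relaxed molecules of the two sides at ωB97X-D/def2-SVP//B3LYP-D3(BJ)/def2-SVP in the gas phase. In electronic energy in the gas phase, the change from B3LYP-D3(BJ)/def2-SVP to ωB97X-D/def2-SVP//B3LYP-D3(BJ)/def2-SVP raises the barrier, counted from the reactant at its lowest located minimum, by 6.0 kcal/mol.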